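Question: how does the ring of `N[C:7]1(C=O)[N:6]=[N:9][C-:2]=[NH+:8]1` open to the chain `N=C=N/N=C(/N)C=O`, and where along the path does the energy reach its top?

The bonds change within a ring of five atoms: C7, N6, N9, C2 and N8. With labels the reaction is `N[C:7]1(C=O)[N:6]=[N:9][C-:2]=[NH+:8]1>>N/[C:7](C=O)=[N:6]/[N:9]=[C:2]=[NH:8]`. In the reactant `N[C:7]1(C=O)[N:6]=[N:9][C-:2]=[NH+:8]1`, C7 carries an amino group and a formyl group and is joined to two ring nitrogens, N6 and N8. N6 is doubly bonded to N9, and N9 is singly bonded to C2. C2 is drawn with a negative formal charge and a double bond to N8, which bears a hydrogen and a positive formal charge.

In the product `N/[C:7](C=O)=[N:6]/[N:9]=[C:2]=[NH:8]` the ring is gone and the formal charges are gone with it. N8-C7 breaks, and it is the only bond that does. C7-N6 rises to a double bond, N6-N9 drops to a single bond, and C2-N9 rises to a double bond. C2 then stands in the middle of two double bonds, one to N9 and one to N8, and N8 keeps its hydrogen at the end of the chain. The amino and formyl groups stay on C7 throughout.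

Three things are open. Do these changes run in one stage or in several? Where on the path does the transition state lie? How high is the barrier, and where does the energy stand once N8 and C7 have parted?

Two conventions come first. For what follows, bond orders are Wiberg bond orders in the IAO basis. For the energies, barriers are counted from the minimum at the reactant end of the path; unless something else is named they are given in electronic energy, in the gas phase, at B3LYP-D3(BJ)/def2-SVP.

As for the course of the changes, along the path the bonds change in one stage. The quantity to follow along the path is then the distance between N8 and C7, along with its bond order.

On the position of the top, the transition state comes at 44% of the stretch of the path in which the bonds change, and judged by how far the bond changes have come, the transition state is central. What does the breaking bond look like there? The calculation finds that at 44% of the stretch of the path in which the bonds change the electronic energy at B3LYP-D3(BJ)/def2-SVP in the gas phase is 9.2 kcal/mol above the minimum at the reactant end of the path, with N8-C7 at 1.97 Å (bond order 0.39).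

The height of this point is the barrier of the step. The path's own value is a 9.2 kcal/mol barrier in electronic energy above the minimum at the reactant end of the path at B3LYP-D3(BJ)/def2-SVP in the gas phase. On the same geometries the second method gives a 17.2 kcal/mol barrier in electronic energy above the minimum at the reactant end of the path at ωB97M-V/def2-TZVP//B3LYP-D3(BJ)/def2-SVP in the gas phase.

Beyond the top, the thing to look at is the product end of the stretch, where the chain of the product is in place and N8 and C7 stand apart. There, at 98% of the stretch of the path in which the bonds change the electronic energy at B3LYP-D3(BJ)/def2-SVP in the gas phase is 4.2 kcal/mol below the minimum at the reactant end of the path, with N8-C7 at 2.50 Å (bond order 0.07).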